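The ring I look at first in `C=[C:2](C)[C:1](C)(O)[C:9](N)=[O:4]>>C=[C:2](C)[O:4]/[C:9](N)=[C:1](\C)O` has four atoms at the saddle point: C1, C2, O4 and C9. I read the two sides against each other, as I would any rearrangement. On the left, C1 carries a methyl group, a hydroxyl group, the amide carbon C9 and the alkene carbon C2, which has its own methyl group and a methylene end. On the right, C2 is bonded to O4, and C1 and C9 share a double bond. So the alkene carbon has moved from a carbon to an oxygen, across the amide. The C2-O4 bond forms and the C1-C2 bond breaks. C9-C1 rises to a double bond, and C9-O4 drops to a single bond. The nitrogen and the hydroxyl group stay on the carbons that held them on the left.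

The saddle point and the minima on both sides were optimised at B3LYP-D3(BJ)/def2-SVP in gas phase, and every other level is a single point on those optimised structures. What I want to know is plain. How high is the barrier at each level? How large is the energy gap between the two ends of the path? How far does each level stand from the level of the geometry?

Energies are given in electronic energy at B3LYP-D3(BJ)/def2-SVP in the gas phase, unless something else is named, and a barrier is counted from the minimum at the reactant end of the path. For this shift from carbon to oxygen, the calculation arrives at a barrier of 84.2 kcal/mol in electronic energy above the minimum at the reactant end of the path at B3LYP-D3(BJ)/def2-SVP in the gas phase. With the dispersion term left out of the energy, the optimised structures give a barrier of 83.4 kcal/mol in electronic energy above the minimum at the reactant end of the path at B3LYP/def2-SVP//B3LYP-D3(BJ)/def2-SVP in the gas phase. The next single point brings a barrier of 87.4 kcal/mol in electronic energy above the minimum at the reactant end of the path at M06-2X/def2-TZVP//B3LYP-D3(BJ)/def2-SVP in the gas phase. The last of the single points comes to a barrier of 86.2 kcal/mol in electronic energy above the minimum at the reactant end of the path at ωB97M-V/def2-TZVP//B3LYP-D3(BJ)/def2-SVP in the gas phase.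

Now the other end of the path. The drawn product has traded the carbon-oxygen double bond of the amide for a carbon-carbon double bond, and a carbon-carbon single bond for a new carbon-oxygen single bond. For the shift as a whole, the computed figure is a reaction energy of 34.0 kcal/mol in electronic energy between the minima at the two ends of the path at B3LYP-D3(BJ)/def2-SVP in the gas phase. Leaving out the dispersion term gives a reaction energy of 32.4 kcal/mol in electronic energy between the minima at the two ends of the path at B3LYP/def2-SVP//B3LYP-D3(BJ)/def2-SVP in the gas phase. The next single point comes to a reaction energy of 32.6 kcal/mol in electronic energy between the minima at the two ends of the path at M06-2X/def2-TZVP//B3LYP-D3(BJ)/def2-SVP in the gas phase. The last one brings a reaction energy of 35.0 kcal/mol in electronic energy between the minima at the two ends of the path at ωB97M-V/def2-TZVP//B3LYP-D3(BJ)/def2-SVP in the gas phase.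

Back to the barrier, and to the distance of each level from the level of the geometry. At B3LYP-D3(BJ)/def2-SVP, in electronic energy, the D3(BJ) dispersion term moves the barrier, counted from the minimum at the reactant end of the path, by 0.8 kcal/mol, which counts as about the same. For the first of the remaining two levels, in electronic energy in the gas phase, the change from B3LYP-D3(BJ)/def2-SVP to M06-2X/def2-TZVP//B3LYP-D3(BJ)/def2-SVP raises the barrier, counted from the minimum at the reactant end of the path, by 3.2 kcal/mol. For the second, in electronic energy in the gas phase, the change from B3LYP-D3(BJ)/def2-SVP to ωB97M-V/def2-TZVP//B3LYP-D3(BJ)/def2-SVP raises the barrier, counted from the minimum at the reactant end of the path, by 2.0 kcal/mol.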